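`C[S@@:6](=[O:5])[C:9](C)(C)[CH2:7]C(F)F`

The sulfur S6 carries three groups: a methyl group, the oxygen O5 and the carbon C9. C9 in turn bears two methyl groups and is joined to C7, a methylene carbon. Two hydrogens sit on C7, and H7 is the one drawn as moving. C7 also holds a difluoromethyl group, with both fluorine atoms on the carbon next to C7. The chain of reacting atoms runs O5, S6, C9, C7, H7. The reaction as drawn is `C[S@@:6](=[O:5])[C:9](C)(C)[CH2:7]C(F)F>>C[S:6][OH:5].C[C:9](C)=[CH:7]C(F)F`.

As drawn, from left to right, this step is a sulfoxide syn elimination.

H7 travels from C7 to O5. H7-O5 forms. H7-C7 and C9-S6 break. C7-C9 rises to a double bond, and S6-O5 drops to a single bond. On the right of the arrow stand two molecules: one holds the methyl group, S6, O5 and H7 in a row, and the other holds C9 and C7 with the two methyl groups and the difluoromethyl group.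

To follow this along the path, two conventions are needed. Unless the sentence names something else, read every energy as electronic energy at B3LYP-D3(BJ)/def2-SVP in the gas phase and every barrier as measured from the minimum at the reactant end of the path. Charges are IAO charges and bond orders are Wiberg bond orders in the IAO basis.

The atoms to watch are H7 between C7 and O5, and C9 beside S6. At 4% of the stretch of the path in which the bonds change, the electronic energy at B3LYP-D3(BJ)/def2-SVP in the gas phase is 4.3 kcal/mol above the minimum at the reactant end of the path, with H7-O5 at 1.87 Å (bond order 0.07), H7-C7 at 1.11 Å (0.85), C9-S6 at 2.08 Å (0.71).

Where does the transition state lie? The transition state lies at 45% of the stretch of the path in which the bonds change.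

What distances do H7-O5, H7-C7 and C9-S6 have there? At 45% of the stretch of the path in which the bonds change, the electronic energy at B3LYP-D3(BJ)/def2-SVP in the gas phase is 18.5 kcal/mol above the minimum at the reactant end of the path, with H7-O5 at 1.25 Å (bond order 0.44), H7-C7 at 1.36 Å (0.45), C9-S6 at 2.44 Å (0.40).

How high does that point stand on the energy profile? The calculation gives a barrier of 18.5 kcal/mol in electronic energy above the minimum at the reactant end of the path at B3LYP-D3(BJ)/def2-SVP in the gas phase. Beside it stands a barrier of 29.7 kcal/mol in electronic energy above the minimum at the reactant end of the path at ωB97M-V/def2-TZVP//B3LYP-D3(BJ)/def2-SVP in the gas phase.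

How far have the three bonds come on their way at this point? Early or late is judged here by the bond orders: on average the three forming and breaking bonds have come 51% of their way at the transition state (early under 40%, late over 60%), which makes it central; the place on the way, in per cent of the stretch, is a second measure.

Do H7-C7 and H7-O5 change one after the other or in the same motion? Along the path H7-C7 and H7-O5 change together. The moments of their change along the stretch can be named bond by bond. H7-C7 reaches half of its change at 44% of the stretch of the path in which the bonds change, and H7-O5 reaches half of its change at 45% of that stretch.

The remaining bond is C9-S6. C9-S6 reaches half of its change at 45% of that stretch. The path has a single stage.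

The bonds to look at once more are H7-O5, H7-C7 and C9-S6. At 98% of the stretch of the path in which the bonds change, the electronic energy at B3LYP-D3(BJ)/def2-SVP in the gas phase is 5.7 kcal/mol above the minimum at the reactant end of the path, with H7-O5 at 0.98 Å (bond order 0.79), H7-C7 at 1.94 Å (0.07), C9-S6 at 2.89 Å (0.07).

The point at 98% of that stretch is not the path's end: its energy stands 3.6 kcal/mol above the minimum at the product end of the path. In the calculation the step has a 2.1 kcal/mol reaction energy in electronic energy between the minima at the two ends of the path at B3LYP-D3(BJ)/def2-SVP in the gas phase. A basis as small as def2-SVP describes oxidised sulfur poorly. On the same geometries the more reliable ωB97M-V/def2-TZVP gives this step a reaction energy of +10.1 kcal/mol.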